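`[H]/N=[CH:10]/[C:6](N)(N)/[C:7](N)=[CH:1]/C>>[H]/N=[CH:10]/[C@@H:1](C)[C:7](N)=[C:6](N)N` is the first reaction, `C[CH:9]1O[CH:2]=[N:3][NH:11]1>>C[C-:9]1O[CH2:2][N:3]=[NH+:11]1` the second. Which has the higher barrier, the shift of an imine carbon along an open chain of amino-bearing carbons or the shift of a hydrogen from carbon to carbon across a five-membered ring, and does the answer in electronic energy still stand in free energy?

Notes to self, starting with the reactant of the first reaction. `[H]/N=[CH:10]/[C:6](N)(N)/[C:7](N)=[CH:1]/C` is an open chain. One end is an aldimine: C10 carries one hydrogen and a double bond to a nitrogen that has a hydrogen of its own. C10 is bonded to C6, a saturated carbon with two amino groups. C6 is bonded to C7, which has a third amino group and a double bond to C1. C1 carries one hydrogen and a methyl group, and there the chain ends. Bonds to hydrogen, counted off the drawing: one on the imine nitrogen, one on C10, six on the three amino groups, one on C1, three in the methyl group. Twelve altogether.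

What changes. The imine carbon lets go of one end of the three-carbon unit and lands on the other end. C6-C10 breaks and C10-C1 forms. Within the three-carbon unit, C6-C7 rises to a double bond and C7-C1 drops to a single bond. The reacting atoms C10, C6, C7 and C1 form a ring of four at the saddle point.

The product is `[H]/N=[CH:10]/[C@@H:1](C)[C:7](N)=[C:6](N)N`. C1 now has four different partners: a hydrogen, the methyl group, C10 and C7. It is drawn as a stereocentre, which was not there at the start. C6 is now an alkene carbon and keeps both amino groups, and with the amino group on C7 the new alkene bears all three. The aldimine end comes through as it went in, and every hydrogen stays on the atom where it began.

Now the second reaction. `C[CH:9]1O[CH:2]=[N:3][NH:11]1` is a five-membered ring: C9, an oxygen, C2, N3 and N11, going round in that order. C9 is saturated and carries a methyl group and H9; its ring neighbours are the oxygen and N11. C2 carries one hydrogen and a double bond to N3. N11 carries one hydrogen. Bonds to hydrogen: three in the methyl group, H9 on C9, one on C2, one on N11. Six altogether.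

What changes. H9 crosses from C9 to C2, the two carbons bonded to the ring oxygen. C9-H9 breaks and C2-H9 forms. C2-N3 drops to a single bond.

The product is `C[C-:9]1O[CH2:2][N:3]=[NH+:11]1`. C2 has become a methylene group. C9 is left with three partners and is drawn with a formal negative charge. N11 is drawn with a formal positive charge and a double bond to N3. The ring still has five atoms, and the molecule is neutral overall, but two formal charges stand in the product where the reactant had none.

Alike, read off the drawings: each is a shift inside one molecule, something leaves one carbon and arrives at another carbon, and a double bond moves to a new place along the way. Each molecule holds a carbon-nitrogen double bond and at least one nitrogen with hydrogen on it. Different in plenty: a chain against a ring, three amino groups against none, an oxygen in the ring compound alone. The migrating piece is a carbon with its own substituents in one case and a bare hydrogen in the other. One product has a new stereocentre and uncharged atoms, the other has a pair of formal charges.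

Sorting the two by what the drawings show, one or more of the bonds that form or break in the second reaction end at a hydrogen atom, in the first reaction none does; both start from one molecule and end as one.

All barriers here stand at ωB97M-V/def2-TZVP on geometries from B3LYP-D3(BJ)/def2-SVP in the gas phase; each barrier is counted from the minimum at the reactant end of the path. Zero-point and thermal terms come from a frequency calculation at B3LYP-D3(BJ)/def2-SVP, at 298.15 K. The barrier of the first reaction, kind by kind, in kcal/mol: 61.9 (electronic energy), 60.1 (with zero-point energy), 59.4 (enthalpy), 61.3 (free energy, harmonic, 1 atm), 60.9 (free energy, low modes after Grimme, 1 M). The second reaction's barrier in kcal/mol: electronic energy 63.1; with zero-point energy 59.8; enthalpy 59.6; free energy (harmonic, 1 atm) 60.1; free energy (low modes after Grimme, 1 M) 60.0. A move of the standard state from 1 atm to 1 M changes neither free-energy barrier: one species goes in and one saddle point comes out in each reaction. The low modes' treatment after Grimme moves the first reaction's barrier by -0.4 and the second's by -0.1 kcal/mol in the last step, apart from the standard state.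

For the carbon shift in the chain against the hydrogen shift across the ring, in electronic energy the second reaction's barrier is the higher by 1.2 kcal/mol; in free energy (low modes after Grimme, 1 M) the two lie within 1.0 kcal/mol of each other: the gap has closed to within that mark. Between the imine-carbon shift and the hydrogen shift, zero-point energy shifts the second reaction's barrier by -3.3 and the first reaction's by -1.8 kcal/mol; 1.5 kcal/mol lies between the two steps, and the lower one is the second reaction's. With the hydrogen counts from the drawings in hand, the first reaction has twelve modes above 2,500 cm-1 in the reactant and twelve at the saddle point; the second has six and five; in both the first count equals the number of bonds to hydrogen atoms. The bond to hydrogen that goes in the ring compound is C9-H9, which breaks. In the calculation, the modes above 2,500 cm-1 move the first reaction's barrier by -1.1 and the second's by -4.2 kcal/mol: the second reaction's part is the lower by 3.1 kcal/mol; all other modes together move the first's by -0.7 and the second's by +0.9 kcal/mol. Looking at other computed pairs of the same make, the zero-point step is the lower where a hydrogen is among the atoms whose bonds form or break, as in 79 of 100 pairs of this kind. The modes above 2,500 cm-1 are the stretches of the bonds to hydrogen; in the second reaction the one such bond that breaks has no stretch of that kind at the saddle point: it has become the motion over the barrier, which carries no zero-point energy: so the second reaction's barrier with zero-point energy falls. As for the chain and its migrating imine carbon, among the 2,894 reactions from one molecule with no hydrogen among the atoms whose bonds form or break, whose changing bonds close a ring of four, the zero-point step has a median of -1.9 and its first and last tenth at -3.3 and -0.8 kcal/mol: the first reaction's, -1.8 kcal/mol, lies between these two tenths. Then the ring and its migrating hydrogen: among the 830 reactions from one molecule, where a hydrogen goes from carbon to carbon, the zero-point step has a median of -3.7 and its first and last tenth at -5.2 and -2.7 kcal/mol: the second reaction's, -3.3 kcal/mol, lies between these two tenths.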